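On the board we have this step: `[Rh+2:1]<-1<-2<-3<-4(<-[n:6]5c(cc6c(nccc6)c5-c5[cH:5]ccc(F)c5)[C@H]5CC[C@H](C(=O)O)CC5)(<-[c]5(C)[c-]1([c]4(C)[c]2([c]53C)C)C)[O:2]C(=[O:4])C>>[Rh+2:1]<-1<-2<-3<-45(<-[n:6]6c([C@H]7CC[C@@H](CC7)C(=O)O)cc7cccnc7c6-c6[c:5]5ccc(c6)F)(<-[c]5([c]4([c-]3(C)[c]1(C)[c]52C)C)C)<-[O:2]=C([OH:4])C`

We start at the far end, at the carboxylic acid on the cyclohexane ring. Across that ring we reach a pair of fused six-membered rings, each with a ring nitrogen, and we land on the carbon beside N6. On the other side of N6 hangs a fluorinated benzene ring, whose ortho carbon C5 carries H5, with fluorine para to C5. From N6 we step onto Rh1. Arrows mark atoms through which ligands lend electrons to the metal, and neighbouring carbons with arrows are held side-on as one unit. In the starting complex Rh1 holds pentamethylcyclopentadienyl and acetate, and at the start C5 touches Rh1, although the drawing gives no bond. In that acetate, O2 sits on Rh1 and O4 is the free carbonyl oxygen. The step is a carbon-hydrogen cleavage at rhodium in which a bound carboxylate takes the hydrogen. As drawn, Rh1-C5 and H5-O4 form, and C5-H5 breaks. At the end, acetic acid sits on Rh1 through O2, the former H5 sits on O4, and Rh1, N6 and C5 belong to a new five-membered ring. OrbMol v2 (a neural network potential) provided both geometries and energies. The complex is a singly charged cation, taken without a counterion, and opening the carboxylate chelate comes before this step and is not in the barrier.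

The forecaster, who saw the drawing, the type of step and a note on the start, and no number, took the start for a pre-organised complex and reckoned that only the proton shift remained to be paid for. It judged O4 a good internal base and thought the cationic rhodium centre made H5 strongly acidic, with the fluorine adding a little by withdrawing electrons and the remote cyclohexane acid doing almost nothing. It thought the electron-rich ring of five methyl groups made the metal somewhat less electrophilic yet helped the developing aryl bond. It looked for a modest barrier, with a small extra cost for turning the aryl ring towards the plane of the heterocycle to complete the metallacycle. For the end it pictured a strong rhodium-aryl bond and a relaxed chelate, and it judged that the weaker neutral acetic acid ligand still left the trade of bonds mildly downhill. It placed the saddle point fairly central and slightly late, with the bond from Rh1 to C5 nearly formed, as it thought usual for a concerted six-membered proton transfer.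

OrbMol v2 approximates ωB97M-V/def2-TZVPD; a small network trained at that level on like steps corrected the electronic energies. We turn to the energies. Gas-phase electronic energy is meant, counted from the starting minimum. We find a saddle point 7.5 kcal/mol above the start. One starting conformer underlies the barrier. On the barrier the forecaster gave 8.5 kcal/mol, which is 1.0 kcal/mol too high. Electronic energies hold no zero-point energy, and a hydrogen moves in this step. The end lies 6.4 kcal/mol below the start, and that leaves a barrier that comes to 13.9 kcal/mol for the way back. The guess of -4.0 kcal/mol for end minus start ended up 2.4 kcal/mol too high.

Now we follow the atoms on the board. Rh1-C5 is 2.54 Å at the start, 2.18 Å at the saddle point and 2.01 Å at the end. For Rh1-C5 at the saddle the forecast stood at 2.21 Å, 0.03 Å too long. C5-H5 runs from 1.09 Å at the start to 1.34 Å in the transition state. On C5-H5 in the transition structure the forecaster named 1.33 Å, which is 0.01 Å too short. H5-O4 is 1.29 Å at the saddle point and 0.98 Å at the end, and at the transition state the angle C5-H5-O4 comes to 169°. We finish with the other atoms around the metal. Rh1-O2 goes from 2.06 Å at the start to 2.11 Å at the transition state and to 2.17 Å at the end, and Rh1-N6 is 2.15 Å at the saddle point, against 2.17 Å at the start and 2.15 Å at the end. The angle N6-Rh1-C5 is 76° in the transition state and 78° at the end, and the angle O2-Rh1-C5 is 98° in the transition state. Only this one step of the cycle was calculated.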